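The forecaster had only the drawing to work from: the structures, the bonds that change and the setting. No energy and no length at the transition state lay before it. The reaction on the page: `CC(C)(C)O[C@:10](Oc1ccccc1)([N@H+:1](CC(=O)NCc1ccccc1)[C@@H]1[C@H](O)[C@H](c2ccccc2)C=C[C@H]1CO)[O-:3].c1ccc[nH:11][c:9]1=[O:2]>>c1(ccccc1)[C@@H]1C=C[C@@H](CO)[C@@H]([C@@H]1O)[N:1](CC(=O)NCc1ccccc1)[C@:10](Oc1ccccc1)([OH:3])OC(C)(C)C.c1cc[n:11][c:9](c1)[OH:2]`

As drawn, the step is a proton relay via 2-pyridone that turns a zwitterionic tetrahedral adduct into the neutral one.

On the left, C10 carries a tert-butoxy group, a phenoxy group, the negatively charged O3 and the positively charged N1, and N1 bears H1. In the pyridone, N11 bears H11 and C9 carries O2. Two bonds form, O3-H11 and H1-O2, and two break, N1-H1 and N11-H11. On the right, both charges are gone, and the ring carries O2 as a hydroxyl group.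

The forecaster reasoned that in the gas phase only the nearness of the two charges would calm them, so the substrate should be very high in energy. It judged the alkoxide oxygen a much stronger base than the pyridone an acid. It also judged the proton on N1 highly acidic. Removing both charges should release a lot of energy, even after paying for what the forecaster mistook for the less favourable form of the pyridone; in the gas phase the hydroxy form is in fact slightly more stable. The forecaster concluded that so strongly downhill a step should have an early, low barrier. It expected H11 to move onto O3 on the reactant side, and that should leave a strongly basic O2 next to the proton on N1. The highest point should then be mainly H1 beginning to leave N1. The forecaster pictured H1 as staying closer to N1 at the transition state because it expected the step to release energy. That should leave N1-H1 only moderately stretched and the new H1-O2 contact long.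

That leaves three things to check: the barrier and those two lengths.

Both geometries and energies stem from OrbMol v2 (a neural network potential). Gas-phase electronic energy is meant, counted from the starting minimum; in that minimum the molecules form one complex.

For the step as drawn, the computation gives a 7.7 kcal/mol barrier. The blind forecast of 3.0 kcal/mol for the barrier lay 4.7 kcal/mol too low. The energy balance of the whole step is a -0.3 kcal/mol reaction energy, between the minima at either end, where the products lie together as one complex. At this level, and between these minima, the step releases less energy than the forecaster expected. A single arrangement and conformer of the partners was followed, and a lower one is not ruled out.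

Now the four bonds to hydrogen. The reactant has an N11-H11 distance of 1.04 Å at the path's reactant end and N1-H1 measuring 1.05 Å in the path's first minimum. The product has O3-H11 measuring 1.00 Å at the product end of the path and H1-O2 measuring 0.98 Å at the end of the path.

GFN2-xTB provided the Wiberg bond orders. Around H11, the saddle point shows a bond order of 0.58 for N11-H11 in the transition structure and a bond order of 0.30 for O3-H11. Around H1, the same structure shows a bond order of 0.28 for N1-H1 and a bond order of 0.57 for H1-O2. The guess that H11 would move first did not hold: at the saddle it is still mainly on N11, while H1 is already mainly on O2. Two carbon-oxygen bonds also take part, with a bond order of 1.15 for C10-O3 and a bond order of 1.29 for O2-C9.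

On the oxygen side of the relay, O3-H11 in the transition structure, 1.35 Å, is longer than H1-O2, 1.12 Å. The blind forecast of 1.35 Å for H1-O2 at the saddle was 0.23 Å too long. On the nitrogen side, N11-H11 at the saddle, 1.16 Å, is shorter than N1-H1, 1.43 Å. The blind guess of 1.20 Å for N1-H1 in the transition structure proved 0.23 Å too short. The potential was trained to match ωB97M-V with def2-TZVPD. The energy of the saddle point was lowered by three tenths of a kcal/mol, a correction fitted to DFT on similar steps. Zero-point energy is not part of the electronic energies, and a hydrogen moves in this step.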